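Look at the drawn structures with me: `O=C(S[C@]12CC[C@H]([OH:2])[C@H]1C(=O)NC2=O)c1ccc(O)cc1.Cn1cc[n+:7]([C:1](C)=O)c1.CC(C)C(=O)[O-:5]>>C[C:1](=O)[O:2][C@H]1CC[C@]2(SC(=O)c3ccc(O)cc3)C(=O)NC(=O)[C@H]12.CC(C)C(=O)[OH:5].Cn1cc[n:7]c1`. In kind, the step is an acyl transfer from an acyl imidazolium ion to an alcohol, with a carboxylate taking the proton.

What can you read off the labels? In the substrate, O2 sits on a ring carbon and carries H2. In the acetyl methylimidazolium, C1 is the acetyl carbon, bonded to the ring nitrogen N7, which bears the positive charge. In the isobutyrate, O5 bears the negative charge. O2-C1 forms and H2-O5 forms, while C1-N7 breaks and O2-H2 breaks. Three neutral molecules stand on the right: the acetyl ester of the substrate, isobutyric acid and methylimidazole.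

What barrier would you guess from this alone? The forecaster was given the structures, the changing bonds, the method and what was asked, and no number. The forecaster reasoned that the reactants would lie as a tightly bound ion pair in the gas phase. It thought this well would raise the barrier, since charge would have to be reorganised from the carboxylate. Against that, the forecaster judged the acetyl methylimidazolium a very strong acylating agent. It expected a neutral leaving group. The small acetyl group should cost little at the ring hydroxyl. The imide and thioester should slightly lower the oxygen's nucleophilicity and should make its proton easier to remove. The forecaster inferred a figure for the barrier from these points.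

And the geometry? The forecaster pictured C1 as pyramidalised. It expected O2-C1 to stay long at the saddle point yet inside van der Waals contact. The forecaster thought C1-N7 weak in the cation. It expected addition to the carbonyl to stretch that bond noticeably, with most of the cleavage beyond the barrier.

Now to the calculation. OrbMol v2 (a neural network potential) yielded the geometries and energies. The potential was built to copy ωB97M-V/def2-TZVPD. A small network trained on similar steps at the potential's target DFT level corrected each electronic energy. Values are gas-phase electronic energy, counted from the minimum on the reactant side; at the start of the path the molecules lie together as a single complex.

How large is the barrier? The computation gives a 14.1 kcal/mol barrier. The blind guess of 12.0 kcal/mol for the barrier lies 2.1 kcal/mol under the calculated value. For the whole step, it has a reaction energy that comes to -16.5 kcal/mol from start to end of the path, with the products still together as one complex. Just one starting arrangement and conformer of the partners was followed.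

Next, the bonds themselves. The bond orders are of Wiberg's kind, taken from GFN2-xTB. Take the proton H2 to begin with. On the hydroxyl side you find O2-H2 at 0.99 Å at the path's start and O2-H2 at 1.33 Å in the transition structure. On the carboxylate side you find H2-O5 at 0.98 Å at the path's product end and H2-O5 at 1.11 Å at the transition state. The saddle point carries O2-H2 with a bond order of 0.27 and H2-O5 with a bond order of 0.56.

How far has the attack of O2 on C1 come? The saddle point shows O2-C1 with a bond order of 0.36. The ester product has O2-C1 at 1.36 Å in the path's last minimum, and the saddle point has O2-C1 of length 1.91 Å in the transition structure. The guess of 1.80 Å for O2-C1 is 0.11 Å shorter than the calculated value.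

What of the bond to the leaving nitrogen? The saddle point shows C1-N7 with a bond order of 0.82. The optimised structures have C1-N7 measuring 1.45 Å in the path's first minimum and C1-N7 at 1.51 Å at the saddle point. The guess of 1.62 Å for C1-N7 is 0.11 Å longer than the calculated value. Electronic energies contain no zero-point energy, while a hydrogen moves in this step. The path ends with the imidazole off the carbon, and a shallow adduct in between cannot be ruled out at the reference level.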